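`CCC(=O)C[N+:6]([B-:3](F)(F)[CH2:2][CH:4]=[CH2:9])=[CH2:5]>>CCC(=O)C[N:6]([B:3](F)F)[CH2:5][CH2:9][CH:4]=[CH2:2]`

`CCOC(=O)C[N+:6]([B-:3](F)(F)[CH2:2][CH:4]=[CH2:9])=[CH2:5]>>CCOC(=O)C[N:6]([B:3](F)F)[CH2:5][CH2:9][CH:4]=[CH2:2]`

The pair shown is made of two reactions of a single class: each time, from left to right as drawn, a transfer of the allyl group from boron to the imine carbon within the adduct of an allylborane with an imine, over a ring of six, giving an aminoborane.

The propanoyl member and the ethoxycarbonyl member share one reacting core. On the left-hand side of each reaction stands an adduct in which N6, with a formal positive charge, is bonded to the methylene end C5 and to B3. B3 has a formal negative charge and carries two fluorine atoms and an allyl chain running through C2, C4 and C9. On the right-hand side stands an aminoborane with no formal charges, in which N6 bears a butenyl chain running through C5, C9, C4 and C2, with C2 at its terminal alkene end. The right-hand side has the new bond C9-C5, and C2-B3 is gone. C9-C4 drops to a single bond, N6-C5 drops to a single bond, and C4-C2 rises to a double bond. The changed group is a propanoyl group in the propanoyl member and an ethoxycarbonyl group in the ethoxycarbonyl member. On both sides of each reaction it stands further off from the atoms whose bonds change, with an unlabelled methylene carbon between it and N6.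

Structures are not part of the comparison: reactants and products are the gas-phase ones in both media; a difference of 1.0 kcal/mol or less is too close to call; above that, the lower reaction energy is the more negative or less positive one; the reaction energies compared are electronic ones, from the single level B3LYP-D3(BJ)/def2-SVP; right-hand side less left-hand side, taken between the reactant and the product, each at its lowest located minimum: that is either member's reaction energy.

The reaction energies in the gas phase are -25.5 kcal/mol (the propanoyl member) and -27.5 kcal/mol (the ethoxycarbonyl member): the ethoxycarbonyl member is lower in reaction energy by 2.0 kcal/mol.

The propanoyl member has a reaction energy of -22.8 kcal/mol in a conductor-like polarizable continuum model of toluene, the ethoxycarbonyl member one of -25.4 kcal/mol: the ethoxycarbonyl member is lower in reaction energy by 2.6 kcal/mol.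

The ethoxycarbonyl member's reaction energy less the propanoyl member's equals the energy of an exchange on paper, in which the ethoxycarbonyl member's reaction runs forwards and the propanoyl member's backwards.

The step from the gas phase to the conductor-like model of toluene changes the reaction energy of the propanoyl member by +2.7 kcal/mol and that of the ethoxycarbonyl member by +2.1 kcal/mol; the difference between the two changes by 0.6 kcal/mol, from -2.0 kcal/mol to -2.6 kcal/mol.

For this class the count runs over 182 pairs, which draw on 134 reactions: the median shift of a reaction energy is 3.0 kcal/mol in size, the median change of a difference 0.3 kcal/mol; eight in ten differences change by 0.6 kcal/mol or less; 102 pairs can be ranked in the gas phase, and in the conductor-like model of toluene the ranking is unchanged in 95, reversed in none and lost, as too close, in 7; this pair is one of the pairs counted for the class.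

For one more pair from the class, estimate the difference in the conductor-like model of toluene by the one in the gas phase; eight times out of ten the two lie within 0.6 kcal/mol; of the 102 ranked pairs the ranking survives in 95; for a single reaction energy the median shift is 3.0 kcal/mol: at least twice a difference's 0.3 kcal/mol; the 0.6 kcal/mol reflects how the differences scatter, not how accurate the continuum model is.

For this pair the rule is off by 0.6 kcal/mol, a miss within the 0.6 kcal/mol that covers eight pairs in ten; and the ethoxycarbonyl member keeps the lower reaction energy from the gas phase to the conductor-like model of toluene.

How often such an estimate holds was counted on some computed cases of the class; for further cases it may hold less often.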